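`CC(C)C[S@@:5](=O)[O:9][CH2:1][CH:4]=[CH2:2]`

You have to make C2-S5 and break C1-O9, and you can read both off the reaction as drawn: `CC(C)C[S@@:5](=O)[O:9][CH2:1][CH:4]=[CH2:2]>>CC(C)C[S@:5](=O)([CH2:2][CH:4]=[CH2:1])=[O:9]`. The step drawn here, read from left to right, is a [2,3] rearrangement of an allyl sulfinate to an allyl sulfone. What is the molecule on the left? It is the allyl sulfinate: S5 carries an isobutyl group through that group's methylene carbon, a doubly bonded oxygen, and O9 on a single bond. O9 holds the allyl chain at C1, a methylene carbon joined to the methine carbon C4, and C4 is double-bonded to the methylene end C2. And on the right? It is the allyl sulfone: S5 carries the isobutyl group, two doubly bonded oxygens, one of them O9, and the allyl chain, now attached through C2. What has changed at the reacting atoms? C2-S5 is the new bond, and C1-O9 is lost. O9-S5 rises to a double bond. Along the chain, C2-C4 drops to a single bond and C4-C1 rises to a double bond, and C1 is the methylene end on the right. How large is the ring of reacting atoms at the transition state? It has five atoms: S5, O9, C1, C4 and C2. The energies are electronic, in the gas phase; a reaction energy is the difference between the reactant and the product, each at its lowest located minimum; one set of geometries, optimised at B3LYP-D3(BJ)/def2-SVP, serves both levels. From B3LYP-D3(BJ)/def2-SVP to ωB97M-V/def2-TZVP this step's reaction energy goes from 1.1 kcal/mol to -12.6 kcal/mol, a shift of -13.7 kcal/mol; the reaction energy's sign turns between the two levels. Within the class, over 97 counted steps, the shift has a median of -14.6 kcal/mol, eight of ten from -15.5 kcal/mol to -13.5 kcal/mol; this step is among those counted and lies inside that span. For a further step in this class, the estimate of the reaction energy at ωB97M-V/def2-TZVP is the value at B3LYP-D3(BJ)/def2-SVP less 14.6 kcal/mol, with a margin of 1.1 kcal/mol, as far as that span reaches from the median; it is the shift's spread that the margin measures: how near either level comes to the true value is another matter. For this step the rule yields 1.1 kcal/mol less 14.6 kcal/mol, that is -13.5 kcal/mol; the value computed at ωB97M-V/def2-TZVP is -12.6 kcal/mol; the two values lie 0.9 kcal/mol apart, inside the margin.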